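Look at what sits on and next to the reacting atoms in the reaction as drawn: `N#CC[N:6]=[N+:3]=[N-:1].CC[C:5]#[C:9]C(=O)OC>>CC[c:5]1[n:6](CC#N)[n:3][n:1][c:9]1C(=O)OC`. The step drawn here, read from left to right, is a 1,3-dipolar cycloaddition of an azide to an alkyne. What do you have on the left? The azide is a chain of three nitrogens. N6 carries a methylene group bearing a cyano group, N3 in the middle has the formal positive charge, and N1 at the bare end has the formal negative charge. The other molecule is an alkyne with C5 and C9 as its two triple-bonded carbons. C5 carries an ethyl group, and C9 carries a methyl ester group through its carbonyl carbon. Which bonds are new? Two bonds form, N6-C5 and N1-C9. And the old multiple bonds? N6-N3 and N3-N1 are drawn double in the azide, C5-C9 is drawn triple in the alkyne, and these three are ring bonds in the product, a five-membered ring of three nitrogens and two carbons. In that ring, the substituent on N6 and the ethyl group on C5 stand on neighbouring atoms. Each barrier stands above the separated molecules; a solvent model enters by single points alone, on the geometries optimised in the gas phase; all barriers rest on electronic energies from B3LYP-D3(BJ)/def2-SVP. This step's barrier stands at 13.3 kcal/mol in a conductor-like polarizable continuum model of acetonitrile and at 12.5 kcal/mol in the SMD (solvation model based on density) continuum model of acetonitrile, and the shift is -0.8 kcal/mol. Among the steps counted for the class, 465 in all, a median shift of -1.1 kcal/mol is found, and a span of -1.3 kcal/mol to -0.8 kcal/mol for eight of ten; this step belongs to those counted and lies at the upper edge of that span. When a further step of the class is taken up, to get the barrier in the SMD model of acetonitrile, take 1.1 kcal/mol off the one in the conductor-like model of acetonitrile, the margin being 0.3 kcal/mol (so far does the span reach from its median); no error of a continuum model is in that margin, only the spread of the shift. Taking this step as the case, 13.3 kcal/mol less 1.1 kcal/mol is 12.2 kcal/mol, and the calculation in the SMD model of acetonitrile has 12.5 kcal/mol, so that 0.3 kcal/mol lies between the two, inside the margin; without the 1.1 kcal/mol of the rule the gap is 0.8 kcal/mol.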